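Groups first, straight from the drawing: `O=[S@:8]1[O:4][CH2:6][CH:3]=[CH:5][C@H:1]1Cc1ccccc1>>O=[S:8]=[O:4].c1ccc(C/[CH:1]=[CH:5]\[CH:3]=[CH2:6])cc1`. C1 carries the benzyl group and is bonded to S8. S8 carries an unlabelled oxygen and is also bonded to O4, and O4 sits on the methylene end C6. C5 and C3 are the two doubly bonded ring carbons, with C5 joined to C1 and C3 joined to C6. That makes a ring of six atoms as drawn. On the right stand sulfur dioxide and an open diene that still has the benzyl group on C1.

As drawn, from left to right, this step is a retro-hetero-Diels-Alder loss of sulfur dioxide from a sultine to a diene.

Bond changes to keep track of: C1-S8 breaks and C6-O4 breaks. C5-C3 drops to a single bond. C1-C5 rises to a double bond, C3-C6 rises to a double bond, and O4-S8 rises to a double bond. The transition state is exo, and the reacting atoms form a ring of six atoms there.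

The forecaster expected the expulsion of so stable a small molecule to be eased by breaking bonds that it judged relatively weak and polar. It reasoned that two sigma bonds would be lost and that new pi bonds and a strong sulfur-oxygen pi bond would be gained, and it expected the electronic balance to end uphill.

Now the energies, with one convention for all of them: unless something else is named, an energy here is an electronic energy at ωB97M-V/def2-TZVP on geometries from B3LYP-D3(BJ)/def2-SVP in the gas phase, and a barrier is counted from the reactant at its lowest located minimum. For the saddle point of this exo path, the calculation gives a barrier of 32.7 kcal/mol in electronic energy above the reactant at its lowest located minimum at ωB97M-V/def2-TZVP//B3LYP-D3(BJ)/def2-SVP in the gas phase. The blind forecast of 26.0 kcal/mol for the barrier in electronic energy above the reactant at its lowest located minimum at ωB97M-V/def2-TZVP//B3LYP-D3(BJ)/def2-SVP in the gas phase was 6.7 kcal/mol too low.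

Next, the kinds of energy, one at a time. Zero-point energy comes in first, giving a barrier of 31.0 kcal/mol in electronic energy with zero-point energy above the reactant at its lowest located minimum at ωB97M-V/def2-TZVP//B3LYP-D3(BJ)/def2-SVP in the gas phase. Enthalpy is the next stop, with a barrier of 31.1 kcal/mol in enthalpy above the reactant at its lowest located minimum at ωB97M-V/def2-TZVP//B3LYP-D3(BJ)/def2-SVP in the gas phase. The harmonic treatment brings us to a barrier of 30.7 kcal/mol in free energy (harmonic, 1 atm) above the reactant at its lowest located minimum at ωB97M-V/def2-TZVP//B3LYP-D3(BJ)/def2-SVP in the gas phase. Changing the standard state there leads to a barrier of 30.7 kcal/mol in free energy (harmonic, 1 M) above the reactant at its lowest located minimum at ωB97M-V/def2-TZVP//B3LYP-D3(BJ)/def2-SVP in the gas phase.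

The treatment of low modes after Grimme places each vibration's entropy between that of a harmonic oscillator and that of a free rotor, closer to the rotor the softer the vibration, while zero-point energy and enthalpy stay harmonic. With that treatment, the calculation arrives at a barrier of 30.7 kcal/mol in free energy (low modes after Grimme, 1 atm) above the reactant at its lowest located minimum at ωB97M-V/def2-TZVP//B3LYP-D3(BJ)/def2-SVP in the gas phase. The matching standard-state change ends this series at a barrier of 30.7 kcal/mol in free energy (low modes after Grimme, 1 M) above the reactant at its lowest located minimum at ωB97M-V/def2-TZVP//B3LYP-D3(BJ)/def2-SVP in the gas phase.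

Then the starting point of the count. The minimum at the reactant end of the path is a starting point of its own, and from it the climb is a barrier of 32.7 kcal/mol in electronic energy above the minimum at the reactant end of the path at ωB97M-V/def2-TZVP//B3LYP-D3(BJ)/def2-SVP in the gas phase.

Last, where the step leads. The path ends with a reaction energy in electronic energy between the minima at the two ends of the path at ωB97M-V/def2-TZVP//B3LYP-D3(BJ)/def2-SVP in the gas phase that comes to 8.3 kcal/mol. The geometry method reports a reaction energy in electronic energy between the minima at the two ends of the path at B3LYP-D3(BJ)/def2-SVP in the gas phase that comes to 10.1 kcal/mol. The two separate molecules show a reaction energy in electronic energy between the separate, relaxed molecules of the two sides at ωB97M-V/def2-TZVP//B3LYP-D3(BJ)/def2-SVP in the gas phase that comes to 10.8 kcal/mol. The blind forecast of 5.0 kcal/mol for the reaction energy in electronic energy between the separate, relaxed molecules of the two sides at ωB97M-V/def2-TZVP//B3LYP-D3(BJ)/def2-SVP in the gas phase was 5.8 kcal/mol too low.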